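`[CH2:8]=[N+:6]=[N-:3].CC/[CH:9]=[CH:4]/[N+](=O)[O-]`

Two bonds have to be made: C8-C9 forms and N3-C4 forms. No bond of the drawn structures is broken outright. The partners are `[CH2:8]=[N+:6]=[N-:3]`, a chain of three atoms with a methylene end at C8 and a terminal nitrogen at N3, and `CC/[CH:9]=[CH:4]/[N+](=O)[O-]`, whose alkene carries an ethyl group on C9 and a nitro group on C4.

What becomes of the multiple bonds? C8-N6 drops to a single bond and C9-C4 drops to a single bond, as the product `CC[C@H:9]1[CH2:8][N:6]=[N:3][C@@H:4]1[N+](=O)[O-]` shows. The product holds a ring of five members, in which C8 is joined to C9 and N3 to C4.

What does the saddle point look like? There the reacting atoms C8, N6, N3, C4 and C9 form a ring of five atoms. This structure, like the minima on both sides of it, was optimised at B3LYP-D3(BJ)/def2-SVP in the gas phase; every other level named below is a single point on those geometries.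

How high is the barrier, and how does the number depend on the level at which it is evaluated? A convention is needed before any energy is named: unless something else is named, an energy here is an electronic energy at B3LYP-D3(BJ)/def2-SVP in the gas phase, and a barrier is counted from the separated molecules.

What does a change of basis set do while the functional and its dispersion term are kept? With the Pople-type double-zeta set, going from B3LYP-D3(BJ)/def2-SVP to B3LYP-D3(BJ)/6-31G(d)//B3LYP-D3(BJ)/def2-SVP, in electronic energy in the gas phase, lowers the barrier, counted from the separated molecules, by 1.9 kcal/mol. With the triple-zeta set of the same family as the geometry's own, going from B3LYP-D3(BJ)/def2-SVP to B3LYP-D3(BJ)/def2-TZVP//B3LYP-D3(BJ)/def2-SVP, in electronic energy in the gas phase, raises the barrier, counted from the separated molecules, by 1.9 kcal/mol.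

What does the other functional do to the number? Taken with its compact basis set, going from B3LYP-D3(BJ)/def2-SVP to M06-2X/6-31G(d)//B3LYP-D3(BJ)/def2-SVP, in electronic energy in the gas phase, moves the barrier, counted from the separated molecules, by 0.2 kcal/mol, which counts as about the same. Taken with its extended basis set, going from B3LYP-D3(BJ)/def2-SVP to M06-2X/6-311+G(d,p)//B3LYP-D3(BJ)/def2-SVP, in electronic energy in the gas phase, raises the barrier, counted from the separated molecules, by 1.3 kcal/mol.

Where do the barriers themselves stand? The geometry's own level yields a 7.1 kcal/mol barrier in electronic energy above the separated molecules at B3LYP-D3(BJ)/def2-SVP in the gas phase. The first single point comes out as a 5.1 kcal/mol barrier in electronic energy above the separated molecules at B3LYP-D3(BJ)/6-31G(d)//B3LYP-D3(BJ)/def2-SVP in the gas phase. Next in the same order of levels stands an 8.9 kcal/mol barrier in electronic energy above the separated molecules at B3LYP-D3(BJ)/def2-TZVP//B3LYP-D3(BJ)/def2-SVP in the gas phase. The second functional has a 7.2 kcal/mol barrier in electronic energy above the separated molecules at M06-2X/6-31G(d)//B3LYP-D3(BJ)/def2-SVP in the gas phase. Its companion calculation arrives at an 8.4 kcal/mol barrier in electronic energy above the separated molecules at M06-2X/6-311+G(d,p)//B3LYP-D3(BJ)/def2-SVP in the gas phase.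

What is the energy of the ring closure as a whole? For the geometry's own level the calculation finds a -29.9 kcal/mol reaction energy in electronic energy between the separate, relaxed molecules of the two sides at B3LYP-D3(BJ)/def2-SVP in the gas phase. The two single points with the same functional show a -34.0 kcal/mol reaction energy in electronic energy between the separate, relaxed molecules of the two sides at B3LYP-D3(BJ)/6-31G(d)//B3LYP-D3(BJ)/def2-SVP in the gas phase and a -25.8 kcal/mol reaction energy in electronic energy between the separate, relaxed molecules of the two sides at B3LYP-D3(BJ)/def2-TZVP//B3LYP-D3(BJ)/def2-SVP in the gas phase. The remaining two levels come to a -39.3 kcal/mol reaction energy in electronic energy between the separate, relaxed molecules of the two sides at M06-2X/6-31G(d)//B3LYP-D3(BJ)/def2-SVP in the gas phase and a -35.3 kcal/mol reaction energy in electronic energy between the separate, relaxed molecules of the two sides at M06-2X/6-311+G(d,p)//B3LYP-D3(BJ)/def2-SVP in the gas phase.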